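At the reactant end of the path two separate molecules stand side by side, with every bond as drawn. One is the nitrile oxide `O=[N+]([O-])c1ccc([C:8]#[N+:3][O-:1])cc1`, in which C8 hangs on a benzene ring that carries a nitro group at the opposite position; C8 is drawn with a triple bond to N3, and N3 bears the terminal oxygen O1. The other is cyclopropene, `C1[CH:7]=[CH:6]1`, a ring of three carbon atoms whose double bond joins C7 and C6. The product `O=[N+]([O-])c1ccc([C:8]2=[N:3][O:1][C@@H:6]3C[C@H:7]23)cc1` shows what has to happen. C8-C7 forms and O1-C6 forms. C8-N3 drops to a double bond, and C7-C6 drops to a single bond. The three-membered carbon ring stays intact and ends up sharing its C7-C6 edge with a new ring of five atoms.

The drawn structures leave several matters open. Where along the path does the transition state lie? How high is the climb to it? Do the bond changes run in one stage or in several? And how do the two new bonds stand at given points of the path?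

Two conventions are needed for the discussion. First, bond orders are Wiberg bond orders in the IAO basis. Second, energies are given in electronic energy at B3LYP-D3(BJ)/def2-SVP in the gas phase, unless something else is named, and a barrier is counted from the complex of the two partners.

At the saddle point the reacting atoms C8, N3, O1, C6 and C7 form a ring of five atoms, and the things to inspect there are the two gaps that close this ring. In the calculation, the transition state lies at 23% of the stretch of the path in which the bonds change. At that place on the path, 23% into the stretch of the path in which the bonds change, the electronic energy at B3LYP-D3(BJ)/def2-SVP in the gas phase stands at 10.1 kcal/mol above the complex of the two partners; C8-C7 is 2.29 Å long (bond order 0.23), O1-C6 is 2.44 Å long (0.17). As to its character, judged by how far the bond changes have come, the transition state is early.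

The height of the climb deserves a statement at both levels of theory that were applied to this geometry. The path's own level yields a barrier in electronic energy above the complex of the two partners at B3LYP-D3(BJ)/def2-SVP in the gas phase that comes to 10.1 kcal/mol. A single-point evaluation on the same structures returns a barrier in electronic energy above the complex of the two partners at ωB97M-V/def2-TZVP//B3LYP-D3(BJ)/def2-SVP in the gas phase that comes to 12.9 kcal/mol.

Beyond the saddle point the question is how the bond changes are distributed over the remaining stretch. On this the computed profile is explicit: along the path the bonds change in one stage. For each of the two new bonds a midpoint of change can be located. For the carbon-carbon contact, C8-C7 is half changed at 40% of the stretch of the path in which the bonds change. For the oxygen-carbon contact, O1-C6 is half changed at 51% of that stretch.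

What remains is to look at the same two distances, and at the energy, on the product side of the stretch, where the five-membered ring of the product is taking its shape. There the computed path shows that 76% into the stretch of the path in which the bonds change, the electronic energy at B3LYP-D3(BJ)/def2-SVP in the gas phase stands at 32.0 kcal/mol below the complex of the two partners; C8-C7 is 1.62 Å long (bond order 0.93), O1-C6 is 1.90 Å long (0.70).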